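Which bonds have to be made and broken in `CC(C)/[CH:6]=[S+:5]/[O-:9].C[C:1](c1ccco1)=[CH2:4]>>CC(C)[C@H:6]1[S:5][O:9][CH2:4][C@@:1]1(C)c1ccco1`? Go through the labels with me. The new bonds are C6-C1 and O9-C4, so two bonds form. What goes the other way? Nothing is drawn as cut right through: C6-S5 drops to a single bond, and C1-C4 drops to a single bond. Now look at the atoms themselves. On the left you have C6, which carries the isopropyl group and one hydrogen and is double-bonded to S5; S5 bears the formal positive charge and O9, attached to it, the formal negative charge. The other molecule is an alkene: C1 carries a methyl group and the furan ring, and C4 is its methylene end. So C6 finds C1, O9 finds C4, and S5 stays between C6 and O9. What do you get? A five-membered ring in the product, running C6, S5, O9, C4, C1 and back to C6, with the isopropyl group on C6 and the methyl group and furan ring on C1.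

As drawn, from left to right, this step is a 1,3-dipolar cycloaddition of a sulfine (a thiocarbonyl oxide) to an alkene.

At the saddle point the reacting atoms form a ring of five atoms, and the transition state is exo. Where does that structure come from? The saddle point and the minima on both sides were optimised at B3LYP-D3(BJ)/def2-SVP in gas phase. Every other level in this case is a single point on those same geometries. The level is B3LYP-D3(BJ)/def2-SVP in the gas phase and the energies are given in electronic energy, unless something else is named; a barrier is counted from the separated molecules.

Two questions are open. What does a change of level do to the barrier of this one saddle point? And how high does the barrier stand at each level? The shifts come first, one level at a time.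

Start with B3LYP/6-31G(d). In electronic energy in the gas phase, the change from B3LYP-D3(BJ)/def2-SVP to B3LYP/6-31G(d)//B3LYP-D3(BJ)/def2-SVP raises the barrier, counted from the separated molecules, by 14.0 kcal/mol. Next in line is B3LYP-D3(BJ)/6-31G(d), and you ask the same thing of it. In electronic energy in the gas phase, the change from B3LYP-D3(BJ)/def2-SVP to B3LYP-D3(BJ)/6-31G(d)//B3LYP-D3(BJ)/def2-SVP moves the barrier, counted from the separated molecules, by 0.8 kcal/mol, which counts as about the same. The remaining level is ωB97X-D/def2-TZVP. In electronic energy in the gas phase, the change from B3LYP-D3(BJ)/def2-SVP to ωB97X-D/def2-TZVP//B3LYP-D3(BJ)/def2-SVP raises the barrier, counted from the separated molecules, by 15.2 kcal/mol.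

Now the barriers themselves, in the same order. Your starting point is this: the step has a barrier in electronic energy above the separated molecules at B3LYP-D3(BJ)/def2-SVP in the gas phase that comes to 8.7 kcal/mol. With the first single point you write down a barrier in electronic energy above the separated molecules at B3LYP/6-31G(d)//B3LYP-D3(BJ)/def2-SVP in the gas phase that comes to 22.7 kcal/mol. The second single point gives a barrier in electronic energy above the separated molecules at B3LYP-D3(BJ)/6-31G(d)//B3LYP-D3(BJ)/def2-SVP in the gas phase that comes to 9.5 kcal/mol. For the third, the calculation arrives at a barrier in electronic energy above the separated molecules at ωB97X-D/def2-TZVP//B3LYP-D3(BJ)/def2-SVP in the gas phase that comes to 23.8 kcal/mol.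

Now the other end of the path. What energy separates the ring product from the two starting molecules, level by level? The series opens with a reaction energy of -37.4 kcal/mol in electronic energy between the separate, relaxed molecules of the two sides at B3LYP-D3(BJ)/def2-SVP in the gas phase. Then comes a reaction energy of -23.5 kcal/mol in electronic energy between the separate, relaxed molecules of the two sides at B3LYP/6-31G(d)//B3LYP-D3(BJ)/def2-SVP in the gas phase. Next you write down a reaction energy of -35.7 kcal/mol in electronic energy between the separate, relaxed molecules of the two sides at B3LYP-D3(BJ)/6-31G(d)//B3LYP-D3(BJ)/def2-SVP in the gas phase. The series closes with a reaction energy of -25.3 kcal/mol in electronic energy between the separate, relaxed molecules of the two sides at ωB97X-D/def2-TZVP//B3LYP-D3(BJ)/def2-SVP in the gas phase. Endo and exo go by the alkene's methyl group here, and not by its aryl group.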